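`C[C:5](C)(/[CH:1]=[CH:7]/CC#N)[O:4][C:6]#[N:3]`

Notes to self on this one. The ring at the saddle point has six reacting atoms, C5, O4, C6, N3, C7 and C1, and the whole step runs round it: `C[C:5](C)(/[CH:1]=[CH:7]/CC#N)[O:4][C:6]#[N:3]>>C[C:5](C)=[CH:1][C@H:7](CC#N)[N:3]=[C:6]=[O:4]`.

Reading the left side: C5 carries two methyl groups and O4, O4 is joined to C6, and C6 is triply bonded to N3. C5 is also joined to C1, and C1 is double-bonded to C7, which carries a methylene group with a cyano group on its end. On the right side N3 sits on C7, N3 and O4 are each double-bonded to C6, and C5 is double-bonded to C1. C7 is a stereocentre in the product as drawn.

So N3-C7 forms and O4-C5 breaks. C6-O4 rises to a double bond, C5-C1 rises to a double bond, and C1-C7 drops to a single bond. N3-C6 is drawn triple on the left and double on the right.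

As drawn, from left to right, this step is a [3,3]-sigmatropic rearrangement of an allylic cyanate or thiocyanate to an isocyanate or isothiocyanate.

The saddle point and the minima on both sides were optimised at B3LYP-D3(BJ)/def2-SVP. Every other level here is a single point on those geometries. Open for me: how high is the barrier at each of these levels, and how big is the shift from the geometry's own level? What does the reaction energy come to at each?

Convention for these notes: unless the sentence names something else, read every energy as electronic energy at B3LYP-D3(BJ)/def2-SVP in the gas phase and every barrier as measured from the reactant at its lowest located minimum.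

Shifts first, one functional after another. In electronic energy in the gas phase, the change from B3LYP-D3(BJ)/def2-SVP to B3LYP/def2-SVP//B3LYP-D3(BJ)/def2-SVP raises the barrier, counted from the reactant at its lowest located minimum, by 2.1 kcal/mol. For the second functional, in electronic energy in the gas phase, the change from B3LYP-D3(BJ)/def2-SVP to ωB97X-D/def2-SVP//B3LYP-D3(BJ)/def2-SVP raises the barrier, counted from the reactant at its lowest located minimum, by 6.9 kcal/mol.

Now the barriers, in that same order, opening with the geometry's own level. There the step has a 10.5 kcal/mol barrier above the reactant at its lowest located minimum, in electronic energy at B3LYP-D3(BJ)/def2-SVP in the gas phase. Next on my list stands a 12.6 kcal/mol barrier above the reactant at its lowest located minimum, in electronic energy at B3LYP/def2-SVP//B3LYP-D3(BJ)/def2-SVP in the gas phase. The second functional gives a 17.4 kcal/mol barrier above the reactant at its lowest located minimum, in electronic energy at ωB97X-D/def2-SVP//B3LYP-D3(BJ)/def2-SVP in the gas phase. On the basis-set side stands a 9.5 kcal/mol barrier above the reactant at its lowest located minimum, in electronic energy at B3LYP-D3(BJ)/6-31G(d)//B3LYP-D3(BJ)/def2-SVP in the gas phase.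

Now the product end of the step, in the same order of levels. The geometry's own level gives a reaction energy of -29.0 kcal/mol between the reactant and the product, each at its lowest located minimum, in electronic energy at B3LYP-D3(BJ)/def2-SVP in the gas phase. Next on my list stands a reaction energy of -28.7 kcal/mol between the reactant and the product, each at its lowest located minimum, in electronic energy at B3LYP/def2-SVP//B3LYP-D3(BJ)/def2-SVP in the gas phase. The second functional gives a reaction energy of -29.6 kcal/mol between the reactant and the product, each at its lowest located minimum, in electronic energy at ωB97X-D/def2-SVP//B3LYP-D3(BJ)/def2-SVP in the gas phase. On the basis-set side stands a reaction energy of -26.7 kcal/mol between the reactant and the product, each at its lowest located minimum, in electronic energy at B3LYP-D3(BJ)/6-31G(d)//B3LYP-D3(BJ)/def2-SVP in the gas phase. Outside that comparison, ωB97M-V/def2-TZVP, which benchmarks usually find more accurate, gives this step a barrier of 16.1 kcal/mol and a reaction energy of -23.8 kcal/mol on the same geometries.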